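Look at the reacting atoms in this reaction and ask what sits on each of them: `CO[C:1](OC)=[C:4]=O.C[C:2]#[CH:5]>>CO[C:1]1(OC)[C:4](=O)[C:2](C)=[CH:5]1`. As drawn, from left to right, this step is a [2+2] cycloaddition of a ketene with an alkyne to a cyclobutenone.

Start with the ketene, `CO[C:1](OC)=[C:4]=O`. What is on C1? Two methoxy groups, each joined to it through oxygen, and a double bond to C4. What is on C4? Besides C1, one oxygen atom, held by a double bond. Now the alkyne, `C[C:2]#[CH:5]`. Its triple bond joins C2 and C5. C2 carries a methyl group, and C5 carries one hydrogen. You can see that the two ends of the alkyne differ, and so do the two ends of the carbon-carbon double bond of the ketene.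

Which atom meets which? Read the labels in the product, `CO[C:1]1(OC)[C:4](=O)[C:2](C)=[CH:5]1`: C1-C5 forms, and C4-C2 forms. The carbon with the two methoxy groups meets the alkyne carbon with the hydrogen, and the carbon with the oxygen meets the alkyne carbon with the methyl group. Two bonds form, and no bond breaks. What becomes of the old multiple bonds? C1-C4 drops to a single bond, and C2-C5 goes from triple to double.

What is new in the product? A four-membered ring of carbon atoms. In it C1 is saturated and keeps its two methoxy groups, C4 is a ketone carbon, and the double bond of the ring joins C2, with its methyl group, to C5, with its hydrogen.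

On geometries from B3LYP-D3(BJ)/def2-SVP throughout: electronic energies in the gas phase, with barriers from the separated molecules. 15.3 kcal/mol at B3LYP/def2-SVP, 9.5 kcal/mol at B3LYP-D3(BJ)/def2-SVP: this step's barrier moves by -5.8 kcal/mol between the two. In its class, 70 steps computed alike, the same change comes to -6.3 kcal/mol in the median and to between -8.0 kcal/mol and -4.7 kcal/mol in eight of ten: this step lies inside that span. A next step of this class computed alike: its barrier at B3LYP/def2-SVP plus the class's median, give or take 1.7 kcal/mol, is what to expect at B3LYP-D3(BJ)/def2-SVP: it held in eight of ten or more of these steps. On this step itself 15.3 kcal/mol with the median added gives 9.0 kcal/mol, 0.5 kcal/mol from the 9.5 kcal/mol at B3LYP-D3(BJ)/def2-SVP: within that allowance; with nothing added the two barriers lie 5.8 kcal/mol apart; this step is itself among the 70 steps counted.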